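The question is how the step `C[C:2](c1ccc(F)cc1)=[CH2:10].C[C:8](=[O:5])[O:1][OH:4]>>C[C@@:2]1(c2ccc(F)cc2)[CH2:10][O:4]1.C[C:8]([OH:5])=[O:1]` runs along its path, bond by bond, and how high its barrier stands.

C2 carries a methyl group and a para-fluorophenyl ring and is double-bonded to C10, a methylene end. In the other partner, O4 carries H4 and is bonded to O1. O1 sits on C8, which also carries a methyl group and the carbonyl oxygen O5.

The step drawn here, read from left to right, is an epoxidation of an alkene by a peracid (the Prilezhaev reaction).

As drawn, C10-O4, C2-O4 and H4-O5 form, while O4-H4 and O4-O1 break. C10-C2 drops to a single bond, O1-C8 rises to a double bond, and C8-O5 drops to a single bond.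

The forecaster reasoned that the methyl group and the aryl ring would donate electron density to the pi bond, and that this alkene would react somewhat readily with the electrophilic oxygen. The forecaster pictured O4 going to C2 and C10 in a single smooth stage through one saddle point, with no intermediate on the way. It reasoned that O4-H4 would stretch as O4 bonded to the carbons and lost its hold on the proton, and that H4 would only then settle onto O5. The forecaster judged that partial carbon-oxygen bonding and a stretched but unbroken O4-O1 would put the transition state at the centre of the path.

Now to the path, where unless something else is named, barriers are counted from the complex of the two partners and given in electronic energy, in the gas phase, at B3LYP-D3(BJ)/def2-SVP. By bond order is meant the Wiberg bond order in the IAO basis, by charge the IAO charge.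

Where does the transition state lie? 27% of the stretch of the path in which the bonds change lies before the transition state. Around O4, the point at 27% of the stretch of the path in which the bonds change has an electronic energy at B3LYP-D3(BJ)/def2-SVP in the gas phase of 17.3 kcal/mol above the complex of the two partners, with 1.96 Å for C10-O4 (bond order 0.38), 2.34 Å for C2-O4 (0.17), 1.67 Å for H4-O5 (0.13), 1.00 Å for O4-H4 (0.73), 1.83 Å for O4-O1 (0.52). The blind forecast that the transition state would be central does not hold: the several forming and breaking bonds have made 25% of their change in bond order at the transition state, on average: by that measure (under 40% early, over 60% late) it is early; where it lies on the way, in per cent of the stretch, is another measure.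

How high is the barrier? The calculation gives a barrier of 27.7 kcal/mol at ωB97M-V/def2-TZVP//B3LYP-D3(BJ)/def2-SVP in the gas phase, in electronic energy, above the complex of the two partners. The path itself has a barrier of 17.3 kcal/mol at B3LYP-D3(BJ)/def2-SVP in the gas phase, in electronic energy, above the complex of the two partners. The blind forecast of 14.0 kcal/mol for the barrier in electronic energy above the complex of the two partners at B3LYP-D3(BJ)/def2-SVP in the gas phase turned out 3.3 kcal/mol too low.

Regarding the shape of the profile, the blind forecast that the path would run in one stage holds: the path runs in one stage.

Do the bonds change together or one after the other? Along the path O4-O1 changes before O4-H4, and along the path C10-O4 changes before C2-O4. On H4 and its two bonds, the blind forecast that O4-H4 would change before H4-O5 along the path does not hold: along the path H4-O5 and O4-H4 change together.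

With H4 and O5 in view, the point at 74% of the stretch of the path in which the bonds change has an electronic energy at B3LYP-D3(BJ)/def2-SVP in the gas phase of 5.9 kcal/mol below the complex of the two partners, with 1.43 Å for C10-O4 (bond order 0.93), 1.95 Å for C2-O4 (0.46), 1.42 Å for H4-O5 (0.34), 1.15 Å for O4-H4 (0.52), 2.32 Å for O4-O1 (0.06).

From the point at 74% of that stretch the energy has 48.2 kcal/mol yet to fall to the minimum at the product end of the path. The step has a reaction energy of -54.1 kcal/mol at B3LYP-D3(BJ)/def2-SVP in the gas phase, in electronic energy, between the minima at the two ends of the path.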